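Reading `FC(F)(F)[C:8]([CH:2]=[CH2:1])=[CH2:5].CNC(=O)[CH:7]=[CH2:6]>>CNC(=O)[C@H:7]1[CH2:1][CH:2]=[C:8](C(F)(F)F)[CH2:5][CH2:6]1`, the bonds to make are C1-C7 and C5-C6, and no bond is drawn as cut outright. As drawn, from left to right, this step is a Diels-Alder reaction.

On the left stand two molecules. The diene `[CH2:1]=[CH:2][C:8](=[CH2:5])C(F)(F)F` is a chain of four carbons in the order C1, C2, C8, C5, with C1 and C5 as its two outer carbons, both bare methylene ends. The trifluoromethyl group stands on the inner carbon C8, and the other inner carbon, C2, carries one hydrogen. The second molecule, `[CH2:6]=[CH:7]C(=O)NC`, is an alkene with the methylcarbamoyl group on C7, while C6 is a bare methylene end. The new bonds pair the methylene end C1 with the substituted carbon C7, and the methylene end C5 with the methylene end C6.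

What goes is double-bond character. In the diene, C1-C2 drops to a single bond, C8-C5 drops to a single bond, and C2-C8 rises to a double bond. In the alkene, C7-C6 drops to a single bond.

On the right stands one molecule, `CNC(=O)[C@H:7]1[CH2:1][CH:2]=[C:8](C(F)(F)F)[CH2:5][CH2:6]1`, a cyclohexene. Its two substituted ring carbons, C7 and C8, lie three bonds apart whichever way round the ring one counts, and the drawing fixes the configuration at C7.

Each reaction energy is the difference between the separate, relaxed molecules of the two sides: what the product side has, less what the reactant side has; the level is B3LYP-D3(BJ)/def2-SVP in the gas phase, for geometries and harmonic frequencies too; throughout this class two molecules become one. This step's reaction energy is -50.5 kcal/mol in electronic energy and -45.1 kcal/mol with zero-point energy: a correction of +5.4 kcal/mol. The correction is a change in zero-point energy, the energy that every vibration keeps even at absolute zero: where two molecules join, part of their translation and rotation turns into new vibrations, which add to the product side's zero-point energy. Class aside, over 22,029 computed steps in which two molecules become one, none larger than 28 non-hydrogen atoms, the correction has a median of +4.5 kcal/mol, and four in five lie between +3.4 kcal/mol and +5.6 kcal/mol; without a class to go by, the estimate is the electronic reaction energy plus 4.5 kcal/mol, give or take 1.1 kcal/mol. That count is mostly of cycloadditions, though, and a whole class of any kind can lie outside its margin. The 4,083 steps counted for this class have their median correction at +5.1 kcal/mol, and four in five of the corrections lie between +3.6 kcal/mol and +5.6 kcal/mol; this step's own correction lies inside that range. The reaction energy with zero-point energy of a further step of this class is estimated by its electronic reaction energy plus 5.1 kcal/mol, the margin being 1.5 kcal/mol, as far as that range reaches from the median; neither margin says how accurate a reaction energy is at this level: each measures the spread of the correction. For this step the count of molecules alone leads to -46.0 kcal/mol, the calculation to -45.1 kcal/mol: a gap of 0.9 kcal/mol, inside the count's margin of 1.1 kcal/mol. Worked with the class's median, -50.5 kcal/mol plus 5.1 kcal/mol comes to -45.4 kcal/mol, 0.3 kcal/mol from the computed -45.1 kcal/mol, inside the class's margin of 1.5 kcal/mol; on this step the class's rule is the closer of the two.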